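The reaction as drawn is `C[C:2]1=[C:4](C2CCCC2)[CH2:5][C:1](=O)[O:6][CH2:8]1>>C[C:2]([C:4](C1CCCC1)=[CH2:5])=[CH2:8].O=[C:1]=[O:6]`, and its reactant has a methyl group on C2 and a cyclopentyl group on C4, the two carbons of a ring double bond, with a carbonyl group at C1 in the same ring. As drawn, from left to right, this step is a retro-hetero-Diels-Alder loss of carbon dioxide from a 3,6-dihydro-2-pyranone to a diene. The reactant `C[C:2]1=[C:4](C2CCCC2)[CH2:5][C:1](=O)[O:6][CH2:8]1` is a cyclic ester with six ring atoms, five carbons and one oxygen. O6 is the ring oxygen of the ester group, bonded to the carbonyl carbon C1. C5 is a methylene carbon bonded to C1, and C8 is a methylene carbon bonded to O6. Two bonds break, C5-C1 and C8-O6, and the ring is open at both places. The product side holds two molecules, the diene `[CH2:8]=[C:2](C)[C:4](=[CH2:5])C1CCCC1` and carbon dioxide `O=[C:1]=[O:6]`. All three molecules carry no formal charge. No bond on the product side joins two atoms that were unbonded in the reactant. In the diene, C4-C5 rises to a double bond, C2-C8 rises to a double bond, and C2-C4 drops to a single bond. C5 and C8 are its two methylene ends. In carbon dioxide, C1-O6 rises to a double bond, and C1 has two double bonds to oxygen. Energies, geometries and harmonic frequencies alike come from B3LYP-D3(BJ)/def2-SVP, gas phase; a reaction energy here is the product side's energy less the reactant side's, taken between the separate, relaxed molecules of the two sides; throughout this class one molecule becomes two. This step has an electronic reaction energy of 5.1 kcal/mol; with zero-point energy it stands at 1.7 kcal/mol: a correction of -3.4 kcal/mol. The correction is a change in zero-point energy, the energy that every vibration keeps even at absolute zero: one molecule ends as two, so some vibrations have turned into free motion, and the product side holds less zero-point energy. Over 8,144 computed steps of every class in which one molecule becomes two (up to 24 non-hydrogen atoms), the median correction is -3.8 kcal/mol, four in five from -5.0 kcal/mol to -2.4 kcal/mol; for a step whose class is not counted, that gives: electronic reaction energy less 3.8 kcal/mol, margin 1.4 kcal/mol. Among 492 counted steps of this class the median correction is -3.6 kcal/mol; -3.9 kcal/mol to -3.3 kcal/mol holds four in five; this step lies inside that range. The reaction energy with zero-point energy of a further step of this class is estimated by its electronic reaction energy less 3.6 kcal/mol, the margin being 0.3 kcal/mol, as far as that range reaches from the median; what the margin covers is the correction's spread, not the error of a reaction energy. On this step the coarser rule gives 1.3 kcal/mol against 1.7 kcal/mol computed: 0.4 kcal/mol apart, inside the coarser rule's margin of 1.4 kcal/mol. The class's rule, worked likewise: 5.1 kcal/mol less 3.6 kcal/mol gives 1.5 kcal/mol, 0.2 kcal/mol from the computed 1.7 kcal/mol, inside the class's margin of 0.3 kcal/mol; on this step the class's rule is the closer of the two.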